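`C[N-:9][N+:8]#[C:4]C(F)(F)F.COC(OC)[C:7]#[CH:6]`

Five atoms make the ring in which the bonds change: C4, N8 and N9 of `C[N-:9][N+:8]#[C:4]C(F)(F)F`, and C6 and C7 of `COC(OC)[C:7]#[CH:6]`. What has to be known about these atoms? As drawn, N8 stands between C4 and N9, with a triple bond to C4. C4 carries the trifluoromethyl group and N9 the methyl group. A triple bond joins C6 and C7. C7 carries the carbon with the two methoxy groups, and C6 carries a hydrogen. The two ends of one molecule can meet the two ends of the other in two ways, and the drawings leave the choice open.

One way is `C[N-:9][N+:8]#[C:4]C(F)(F)F.COC(OC)[C:7]#[CH:6]>>COC(OC)[c:7]1[c:4](C(F)(F)F)[n:8][n:9](C)[cH:6]1`, the substituted carbon at carbon path. Here C4-C7 forms and N9-C6 forms. The product is `COC(OC)c1cn(C)nc1C(F)(F)F`. The other way is `C[N-:9][N+:8]#[C:4]C(F)(F)F.COC(OC)[C:7]#[CH:6]>>COC(OC)[c:7]1[n:9](C)[n:8][c:4](C(F)(F)F)[cH:6]1`, the substituted carbon at nitrogen path. Here C4-C6 forms and N9-C7 forms. The product is `COC(OC)[c:7]1[cH:6][c:4](C(F)(F)F)[n:8][n:9]1C`. The substituted carbon, C7, bonds to C4 on one path and to N9 on the other.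

The drawings fix which bonds must form, and there they stop. How far has each new bond come at the transition state? How high does each barrier stand? Is the gap between the two barriers wide enough to name one path over the other? Each of these questions needs its own number.

Take the geometry of the substituted carbon at carbon path. Its optimised saddle point shows lengths of 2.36 Å for C4-C7 and 2.41 Å for N9-C6 at the transition state of the substituted carbon at carbon path. A length alone says little about how much of a bond exists, and progress needs a measure: by bond order is meant the Wiberg bond order in the IAO basis, at B3LYP-D3(BJ)/def2-SVP. On that measure, C4-C7 has covered 16% of the way to its product bond order at the transition state of the substituted carbon at carbon path, and N9-C6 has covered 14% of the way to its product bond order.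

Does the picture change when C7 goes to N9 and C6 goes to C4? The saddle point of the substituted carbon at nitrogen path has lengths of 2.31 Å for C4-C6 and 2.52 Å for N9-C7 at the transition state of the substituted carbon at nitrogen path. In the calculation, C4-C6 has covered 16% of the way to its product bond order, and N9-C7 has covered 12% of the way to its product bond order.

Lengths and bond orders describe a structure, whereas a barrier needs energies. Energies are given in electronic energy at ωB97M-V/def2-TZVP//B3LYP-D3(BJ)/def2-SVP in the gas phase and a barrier is counted from the separated molecules, unless something else is named. Each path has its barrier, and the barrier in electronic energy above the separated molecules at ωB97M-V/def2-TZVP//B3LYP-D3(BJ)/def2-SVP in the gas phase on the substituted carbon at carbon path, 5.1 kcal/mol, and that on the substituted carbon at nitrogen path, 4.9 kcal/mol, are about the same.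

How wide is the gap between them? The barrier in electronic energy above the separated molecules at ωB97M-V/def2-TZVP//B3LYP-D3(BJ)/def2-SVP in the gas phase of the substituted carbon at nitrogen path and that of the substituted carbon at carbon path lie 0.2 kcal/mol apart, which counts as about the same. Can one path be named on that gap? The substituted carbon at nitrogen path and the substituted carbon at carbon path lie too close to name a winner.

A sceptic still asks what can be said of the two transition states themselves. Where do they stand along their paths? The transition state is early in both paths. Which of the two new bonds has come further on the substituted carbon at carbon path? C4-C7 and N9-C6 are about equally far along at the transition state of the substituted carbon at carbon path.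

The two products are different molecules, and that leaves one more question: how do their reaction energies stand? The reaction energy in electronic energy between the separate, relaxed molecules of the two sides at ωB97M-V/def2-TZVP//B3LYP-D3(BJ)/def2-SVP in the gas phase on the substituted carbon at carbon path, -120.1 kcal/mol, is higher than that on the substituted carbon at nitrogen path, -122.4 kcal/mol.

One further pair of barriers remains to set beside the pair above: the barrier in electronic energy above the separated molecules at B3LYP-D3(BJ)/def2-SVP in the gas phase on the substituted carbon at carbon path, 0.1 kcal/mol, and that on the substituted carbon at nitrogen path, -0.2 kcal/mol, are about the same.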